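`C[SiH:1](C)[CH2:5][C:6](C(F)F)=[O:3]`

I read the left side first. Si1 carries two methyl groups and one hydrogen, and it sits on C5. C5 is a methylene carbon next to C6. C6 carries a difluoromethyl group and a double bond to O3. Now I write out both sides: `C[SiH:1](C)[CH2:5][C:6](C(F)F)=[O:3]>>C[SiH:1](C)[O:3][C:6](C(F)F)=[CH2:5]`. On the right, Si1 sits on O3 and C5 is doubly bonded to C6.

The step drawn here, read from left to right, is a 1,3-shift of a silyl group from carbon to oxygen.

I fix the bookkeeping. Si1-O3 forms. Si1-C5 breaks. C6-O3 drops to a single bond. C5-C6 rises to a double bond.

What should that trade be worth? The forecaster reasoned that a silicon-carbon bond would be exchanged for a much stronger silicon-oxygen bond. It reasoned that a carbonyl double bond would give way to an alkene double bond. The forecaster concluded that the silicon-oxygen gain would outweigh that loss. The step should then run downhill, though not dramatically. The forecaster judged the difluoromethyl group on the product's alkene carbon mildly unfavourable.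

And the climb? The forecaster pictured silicon briefly pentacoordinate and bridging C5 and O3. It expected silicon to tolerate that geometry reasonably well. The small groups on silicon should add only a minor cost. The forecaster reasoned that the carbonyl would be partly broken before the silicon-oxygen bond matured. The difluoromethyl group should weaken the push of O3 on silicon and raise the cost somewhat.

That is the expectation. Now I need one convention before any energy. Unless something else is named, an energy here is an electronic energy at ωB97M-V/def2-TZVP on geometries from B3LYP-D3(BJ)/def2-SVP in the gas phase, and a barrier is counted from the reactant at its lowest located minimum.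

How high is the saddle point? The calculation gives a barrier in electronic energy above the reactant at its lowest located minimum at ωB97M-V/def2-TZVP//B3LYP-D3(BJ)/def2-SVP in the gas phase that comes to 33.3 kcal/mol. The blind forecast of 32.0 kcal/mol for the barrier in electronic energy above the reactant at its lowest located minimum at ωB97M-V/def2-TZVP//B3LYP-D3(BJ)/def2-SVP in the gas phase lies 1.3 kcal/mol under the calculated value and counts as a hit.

I keep the geometries and change the level. On the geometries optimised at B3LYP-D3(BJ)/def2-SVP, the saddle point's and those of the minima on both sides, the barrier in electronic energy above the reactant at its lowest located minimum in the gas phase comes to 37.8 kcal/mol at B3LYP-D3(BJ)/def2-SVP, 36.7 kcal/mol at B3LYP/6-31G(d), 37.2 kcal/mol at M06-2X/6-311+G(d,p), 36.5 kcal/mol at M06-2X/6-31G(d) and 33.3 kcal/mol at ωB97M-V/def2-TZVP.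

I take the comparisons one at a time. Set against B3LYP-D3(BJ)/def2-SVP, B3LYP/6-31G(d)//B3LYP-D3(BJ)/def2-SVP lowers the barrier, counted from the reactant at its lowest located minimum, by 1.1 kcal/mol, both in electronic energy in the gas phase. I note that and go on. Set against B3LYP-D3(BJ)/def2-SVP, M06-2X/6-31G(d)//B3LYP-D3(BJ)/def2-SVP lowers the barrier, counted from the reactant at its lowest located minimum, by 1.3 kcal/mol, both in electronic energy in the gas phase. One comparison remains. Set against B3LYP-D3(BJ)/def2-SVP, M06-2X/6-311+G(d,p)//B3LYP-D3(BJ)/def2-SVP moves the barrier, counted from the reactant at its lowest located minimum, by 0.6 kcal/mol, which counts as about the same, both in electronic energy in the gas phase.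

Now I go to where the step leads. I land on a reaction energy of -11.0 kcal/mol in electronic energy between the minima at the two ends of the path at ωB97M-V/def2-TZVP//B3LYP-D3(BJ)/def2-SVP in the gas phase. I also note a reaction energy of -9.8 kcal/mol in electronic energy between the minima at the two ends of the path at B3LYP-D3(BJ)/def2-SVP in the gas phase. I finish with a reaction energy of -11.0 kcal/mol in electronic energy between the separate, relaxed molecules of the two sides at ωB97M-V/def2-TZVP//B3LYP-D3(BJ)/def2-SVP in the gas phase. The blind forecast of -10.0 kcal/mol for the reaction energy in electronic energy between the separate, relaxed molecules of the two sides at ωB97M-V/def2-TZVP//B3LYP-D3(BJ)/def2-SVP in the gas phase lies 1.0 kcal/mol over the calculated value and counts as a hit.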